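The reacting atoms of `COc1cccc([C@@H:9]([CH3:1])[O:2][CH:6]=[O:7])c1` lie in its side chain and its formate group: C9 bears a hydrogen, the methyl carbon C1, the ester oxygen O2 and a benzene ring with a methoxy group meta to C9, while O2 is bonded to the formyl carbon C6, which bears a hydrogen and the carbonyl oxygen O7. The step as drawn is `COc1cccc([C@@H:9]([CH3:1])[O:2][CH:6]=[O:7])c1>>COc1cccc([CH:9]=[CH2:1])c1.[O:2]=[CH:6][OH:7]`. As drawn, from left to right, this step is an ester pyrolysis (syn elimination of an acid from a carboxylic or carbonic ester). On the product side stand two molecules: `[CH2:1]=[CH:9]c1cccc(OC)c1`, a styrene whose vinyl group is attached to the ring through C9, and `[O:2]=[CH:6][OH:7]`, formic acid. H1 passes from the methyl carbon C1 to the carbonyl oxygen O7: the H1-O7 bond is new on the product side, and the H1-C1 bond is gone. C9-O2 breaks, which parts the formate unit from the carbon skeleton. C1-C9 rises to a double bond, and C1, left with two hydrogens, is the methylene end of the vinyl group. In the acid, O2-C6 rises to a double bond and C6-O7 drops to a single bond, with O7 as the hydroxyl oxygen. C9 is a stereocentre in the reactant and an alkene carbon in the product. The ring of the transition state has six atoms: H1, C1, C9, O2, C6 and O7. The comparison is of electronic energies in the gas phase; by reaction energy is meant the difference between the separate, relaxed molecules of the two sides; the geometries come from B3LYP-D3(BJ)/def2-SVP and stay the same at both levels. The reaction energy of this step is 15.0 kcal/mol at B3LYP/def2-SVP, 19.6 kcal/mol at B3LYP-D3(BJ)/def2-SVP; the shift is +4.6 kcal/mol. Among the 220 steps counted for this class, the same change of level shifts the reaction energy by +4.8 kcal/mol in the median, by +3.9 kcal/mol to +6.5 kcal/mol in eight of ten; among those counted, this step lies inside that span. Given a further step of the class, add 4.8 kcal/mol to its reaction energy at B3LYP/def2-SVP to estimate the one at B3LYP-D3(BJ)/def2-SVP, give or take 1.7 kcal/mol, that span's farthest reach from its median; it is the shift's spread that the margin measures: how near either level comes to the true value is another matter. Applied to this step, the rule turns 15.0 kcal/mol into 19.8 kcal/mol (plus 4.8 kcal/mol); the value computed at B3LYP-D3(BJ)/def2-SVP is 19.6 kcal/mol; the difference, 0.2 kcal/mol, is inside the margin.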